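What sits at the reacting atoms in `COC[CH2:3][S:6][S@:8](C(C)(C)C)=[O:2]>>COC[CH:3]=[S:6].CC(C)(C)[S:8][OH:2]`? Read the left side from C3. This carbon carries two hydrogens, one of them H3, along with S6 and a methoxymethyl group, whose methylene is joined directly to it. S6 is a sulfur that links C3 to S8. S8 carries a tert-butyl group and a double bond to O2, and it is drawn as a stereocentre.

As drawn, from left to right, this step is a syn elimination of a thiosulfinate over five centres, giving a thiocarbonyl compound and a sulfenic acid.

Which bonds change? The H3-O2 bond forms and the H3-C3 bond breaks. S6-S8 breaks too, leaving two molecules. Which atoms take part at the saddle point? C3, H3, O2, S8 and S6 form a ring of five atoms there. What is new on the right? C3-S6 rises to a double bond in `COC[CH:3]=[S:6]`, where C3 now bears the methoxymethyl group and one hydrogen. S8-O2 drops to a single bond in `CC(C)(C)[S:8][OH:2]`, where S8 bears the tert-butyl group and O2, and O2 bears the former H3.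

One level throughout, B3LYP-D3(BJ)/def2-SVP, gas phase, geometries and harmonic frequencies included; in this class one molecule passes through the saddle point; each barrier is taken from the reactant at its lowest located minimum. To the electronic barrier is added the change in zero-point energy, the energy that a molecule's vibrations keep even at absolute zero. This step's correction, -3.7 kcal/mol, is the barrier with zero-point energy, 14.7 kcal/mol, less the electronic barrier, 18.4 kcal/mol. Four in five of 96 counted steps of the class show a correction from -3.9 kcal/mol to -3.3 kcal/mol, median -3.5 kcal/mol; this step's correction lies inside that range. Expect a further step's barrier with zero-point energy to be its electronic barrier less 3.5 kcal/mol, with a margin of 0.4 kcal/mol, as in at least four of five counted steps of the class. Here: 18.4 kcal/mol less 3.5 kcal/mol leaves 14.9 kcal/mol, against 14.7 kcal/mol computed: 0.2 kcal/mol apart, inside the margin. The def2-SVP basis is too small for the bonds of oxidised sulfur. This step's electronic barrier is better taken from ωB97M-V/def2-TZVP, which on the same geometries gives 29.3 kcal/mol.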